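The forecaster thought first of a hydrogen that moves from one ring atom to its neighbour. What do the drawn structures say? The reactant `C[C@H]1[NH:9][C@H:5]1CC=O` is a three-membered ring of two carbons and one nitrogen. One ring carbon carries a methyl group. The other ring carbon, C5, carries H5 and a chain of two carbons that ends in an aldehyde. In the step `C[C@H]1[NH:9][C@H:5]1CC=O>>C[C@H]1[NH2+:9][C-:5]1CC=O` C5-H5 breaks and N9-H5 forms. The ring bonds stay as drawn. The product `C[C@H]1[NH2+:9][C-:5]1CC=O` has a formal positive charge on a nitrogen with two hydrogens, next to a formal negative charge on C5.

What has to be known before a barrier can be guessed? The forecaster reasoned that a transfer across a single bond would force C5, H5 and N9 into an acute triangle. It reasoned that the moving hydrogen would overlap poorly in such a triangle, so that the intrinsic cost should be very large. The forecaster argued that the small ring would make the move harder still. The forecaster held that the separated charges of the product would find no support in a medium without solvent. It thought that the aldehyde would stand one carbon too far from C5 to spread the negative charge. The forecaster concluded that the product would lie very high. From there the forecaster inferred that the transition state would be late. It expected the bond from carbon to hydrogen to be stretched well beyond its normal length, and it expected the bond from nitrogen to hydrogen to be fairly short already.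

Now to the calculation, geometry first. Where does the hydrogen start? The calculation gives a C5-H5 distance of 1.10 Å at the reactant end of the path. Where does it end? The calculation gives an N9-H5 distance of 1.03 Å at the product end of the path. And in between? The reacting atoms form a ring of three atoms at the saddle point, and the calculation places N9-H5 at 1.20 Å and C5-H5 at 1.38 Å at the transition state. As for the course of the transfer, the path has a single stage.

How far have the bonds changed there? A convention is needed: the charges are IAO charges and the bond orders are of Wiberg's kind, in the IAO basis, at B3LYP-D3(BJ)/def2-SVP. The calculation gives an N9-H5 bond order of 0.52 at the transition state and a C5-H5 bond order of 0.40. By this count, the two forming and breaking bonds have made 59% of their change in bond order on average.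

Where does the charge sit? At the start the calculation finds C5 with a charge of -0.03 e at the reactant end of the path and H5 with a charge of 0.12 e. At the saddle point it finds C5 with a charge of -0.17 e at the transition state and H5 with a charge of 0.23 e.

How high is the climb? A second convention is needed: energies are given in electronic energy at M06-2X/def2-TZVP//B3LYP-D3(BJ)/def2-SVP in the gas phase, unless something else is named, and a barrier is counted from the minimum at the reactant end of the path. The calculation gives a barrier of 80.7 kcal/mol in electronic energy above the minimum at the reactant end of the path at M06-2X/def2-TZVP//B3LYP-D3(BJ)/def2-SVP in the gas phase. For the step from end to end it gives a reaction energy of 54.4 kcal/mol in electronic energy between the minima at the two ends of the path at M06-2X/def2-TZVP//B3LYP-D3(BJ)/def2-SVP in the gas phase.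

Now the guesses, one at a time. On the forming bond: the blind forecast of 1.30 Å for N9-H5 at the transition state came out 0.10 Å too long, which counts as a hit. On the breaking bond: the forecast of 1.40 Å for C5-H5 came out 0.02 Å too long, which counts as a hit. On the place of the saddle point along the path: the blind forecast that the transition state would be late does not hold: the saddle point is central. On the height: the blind forecast of 68.0 kcal/mol for the barrier in electronic energy above the minimum at the reactant end of the path at M06-2X/def2-TZVP//B3LYP-D3(BJ)/def2-SVP in the gas phase came out 12.7 kcal/mol too low.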